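`C[C:3](C)=[CH2:8].N[NH:4][CH:6]=O`

The bonds to watch are C3-C6, C8-N4, N4-C6 and C3-C8, in this reaction: `C[C:3](C)=[CH2:8].N[NH:4][CH:6]=O>>C[C:3](C)([CH:6]=O)[CH2:8][NH:4]N`. Sorted by what happens to the bonds, this step stands with steps that start from two molecules, from a public data set, recomputed at one level, in which likewise a carbon-carbon bond forms, a carbon-nitrogen bond forms, a carbon-nitrogen bond breaks and a carbon-carbon double bond becomes a single bond. The class takes in which changing bonds share an atom and leaves out all else in a structure; in size the members go up to 10 non-hydrogen atoms.

One partner is isobutene, `[CH2:8]=[C:3](C)C`, a four-carbon alkene. Its double bond joins C3, which carries two methyl groups and no hydrogen, to C8, a methylene end with two hydrogens. The other partner is formic hydrazide, `N[NH:4][CH:6]=O`. In this molecule N4 carries one hydrogen, an amino group and the formyl carbon C6, while C6 carries one hydrogen and a double-bonded oxygen. Of the four bonds named, two form, one breaks and one changes its order. N4-C6 is the link between the nitrogen and the formyl carbon, and it breaks. C3-C6 forms, joining the formyl carbon to the alkene carbon with the two methyl groups. C8-N4 forms, joining the methylene end to the nitrogen. C3-C8 drops to a single bond. At the saddle point the reacting atoms C3, C8, N4 and C6 form a ring of four atoms. The product, `C[C:3](C)([CH:6]=O)[CH2:8][NH:4]N`, is an aldehyde in which C3 has four carbon neighbours and N4 is bonded to C8.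

Both barriers count from the separated molecules, at B3LYP-D3(BJ)/def2-SVP in the gas phase, with geometries and harmonic frequencies of that level; in this class two molecules meet at the saddle point. The zero-point energy is the vibrational energy left at absolute zero; the saddle point's share less the starting point's is added to the electronic barrier. This step's barrier: 52.2 kcal/mol in electronic energy, 53.4 kcal/mol with zero-point energy; the correction is +1.2 kcal/mol. +1.1 kcal/mol is the median correction over 210 of the class's steps, and +0.3 kcal/mol to +1.9 kcal/mol holds four in five of them; the step told here lies inside that range. With 1.1 kcal/mol added, the electronic barrier met the barrier with zero-point energy within 0.8 kcal/mol in at least four of five counted steps; the same serves for a further step of the class. Tried on this step: 52.2 kcal/mol and 1.1 kcal/mol add up to 53.3 kcal/mol; the calculation gives 53.4 kcal/mol: 0.1 kcal/mol off, inside the margin.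

How often such an estimate holds was counted on some computed cases of the class; for further cases it may hold less often.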